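What has to happen to the bonds in `C[B:6](C)[CH2:8]/[CH:3]=[CH:4]\CC#N>>C[B:6](C)[C@H:4](CC#N)[CH:3]=[CH2:8]`?

Two bonds are at stake: B6-C4 forms and B6-C8 breaks. As drawn, from left to right, this step is a 1,3-borotropic shift of an allylboron compound.

On the reactant side, boron B6 carries two methyl groups and the methylene carbon C8, and C8, with its two hydrogens, is bonded to C3. C3 and C4 share the double bond, each with one hydrogen, and C4 also carries a cyanomethyl chain that ends in the cyano group. The two sides are isomers. On the product side, C4 has four different partners: hydrogen, B6, C3 and the cyanomethyl chain, and it is drawn as a stereocentre. C8 is now a terminal methylene carbon with no bond to boron. C8-C3 rises to a double bond, and C3-C4 drops to a single bond. C3 and C8 now make up a vinyl group on C4.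

By reaction energy is meant the difference between the reactant and the product, each at its lowest located minimum; the geometries come from B3LYP-D3(BJ)/def2-SVP and stay the same at both levels; the comparison is of electronic energies in the gas phase. At B3LYP/def2-SVP this step's reaction energy is 2.1 kcal/mol; at B3LYP-D3(BJ)/def2-SVP it is 2.5 kcal/mol; the shift is +0.4 kcal/mol. In this class, with 211 steps counted, the shift has its median at -1.9 kcal/mol; -2.9 kcal/mol to -0.8 kcal/mol holds eight of ten; this step, one of those counted, lies over that span. For a further step of this class, the reaction energy at B3LYP-D3(BJ)/def2-SVP is estimated as the one at B3LYP/def2-SVP less 1.9 kcal/mol, usually to within 1.1 kcal/mol (how far that span reaches from its median); it is the shift's spread that the margin measures: how near either level comes to the true value is another matter. Applied to this step, the rule turns 2.1 kcal/mol into 0.2 kcal/mol (less 1.9 kcal/mol), where B3LYP-D3(BJ)/def2-SVP gives 2.5 kcal/mol, a gap of 2.3 kcal/mol, outside the margin.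

How often such an estimate holds was counted on some computed cases of the class; for further cases it may hold less often.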